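`O=[C:2]1[CH:1]=[C:5](c2ccccc2)[C@H:4]1C1OCCO1>>O=[C:2]=[CH:1]/[C:5](c1ccccc1)=[CH:4]/C1OCCO1`

`O=[C:2]1[CH:1]=[C:5](c2ccccc2)[C@H:4]1C(F)(F)F>>O=[C:2]=[CH:1]/[C:5](c1ccccc1)=[CH:4]/C(F)(F)F`

Each of the two reactions drawn here, read from left to right, is an electrocyclic ring opening of a cyclobutenone to a vinylketene.

What stays the same in the 1,3-dioxolan-2-yl member and the trifluoromethyl member is the reacting core. Each reactant is a cyclobutenone, a four-membered carbon ring: C2 carries the carbonyl oxygen, C1 bears one hydrogen and is double-bonded to C5, C5 carries a phenyl group, and C4 bears one hydrogen and is bonded to C2, which completes the ring. In both reactions one bond breaks, C2-C4, and the ring opens there. No bond forms between atoms that were apart. The bonds of the core are redrawn in the same step: C2-C1 rises to a double bond, C5-C4 rises to a double bond, and C1-C5 drops to a single bond.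

The one group that is changed stands on C4, an atom of the bond that breaks. In the 1,3-dioxolan-2-yl member it is a five-membered ring with two oxygens, attached through the carbon between those oxygens. In the trifluoromethyl member it is a carbon bearing three fluorines. Each product is an open-chain vinylketene: C2 is the central carbon of the ketene, double-bonded to oxygen and to C1, and C1 is joined by a single bond to C5, which carries the phenyl group and is double-bonded to C4. The changed group remains on C4 in each product.

Electronic energy and the level B3LYP-D3(BJ)/def2-SVP apply to every barrier here; each structure is the one optimised in the gas phase, with the solvent model added by a single-point calculation; which barrier is the lower is said only for gaps over 1.0 kcal/mol; for either member a barrier is the height above the reactant at its lowest located minimum.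

In the gas phase the calculation gives 26.6 kcal/mol for the 1,3-dioxolan-2-yl member and 23.8 kcal/mol for the trifluoromethyl member; the gap is 2.8 kcal/mol, and the lower barrier is the trifluoromethyl member's.

The 1,3-dioxolan-2-yl member's barrier stands at 27.3 kcal/mol and the trifluoromethyl member's at 24.7 kcal/mol in a conductor-like polarizable continuum model of toluene; between the two lies a gap of 2.6 kcal/mol, the trifluoromethyl member being the lower.

Going from the gas phase to the conductor-like model of toluene, the barrier of the 1,3-dioxolan-2-yl member moves by +0.7 kcal/mol, that of the trifluoromethyl member by +0.9 kcal/mol; the gap, the trifluoromethyl member's barrier less the 1,3-dioxolan-2-yl member's, goes from -2.8 kcal/mol to -2.6 kcal/mol: a move of 0.2 kcal/mol.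

Taking the counted pairs of the class together, 350 pairs of 307 reactions, barriers move by 0.8 kcal/mol in the median, gaps by 0.2 kcal/mol, each taken without its sign; in eight of ten pairs the gap moves by 0.4 kcal/mol at most; where the gap is called in the gas phase, in 237 pairs, the order holds in the conductor-like model of toluene in 224, turns in none and is too close to call in 13; this pair is one of those counted.

Should a further pair of this class come up, the estimate of the gap in the conductor-like model of toluene is the gap in the gas phase, to within 0.4 kcal/mol in eight cases of ten; a single barrier is another matter: its median move, 0.8 kcal/mol, is at least twice the gap's, 0.2 kcal/mol; the 0.4 kcal/mol comes from the spread of the gaps' moves and says nothing of the error of the continuum model.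

This pair's gap moves by 0.2 kcal/mol, within the allowance of 0.4 kcal/mol; and the order stands: the lower barrier is the trifluoromethyl member's in the gas phase and in the conductor-like model of toluene.

How often such an estimate holds was counted on some computed cases of the class; for further cases it may hold less often.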